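The phenyl member: `N#C[C:4]([CH:5]=[CH2:6])=[CH2:9].C[C:1](c1ccccc1)=[S:2]>>C[C@@:1]1(c2ccccc2)[CH2:9][C:4](C#N)=[CH:5][CH2:6][S:2]1`

The cyclopropyl member: `N#C[C:4]([CH:5]=[CH2:6])=[CH2:9].C[C:1](C1CC1)=[S:2]>>C[C@@:1]1(C2CC2)[CH2:9][C:4](C#N)=[CH:5][CH2:6][S:2]1`

As drawn, from left to right, either reaction is a hetero-Diels-Alder reaction of a diene with a thiocarbonyl compound.

Same in both: the diene, `[CH2:6]=[CH:5][C:4](=[CH2:9])C#N`, a four-carbon chain with double bonds C9-C4 and C5-C6, the single bond C4-C5 between them, and a cyano group on C4. Also the same: the thiocarbonyl unit, where C1 is double-bonded to S2 and carries a methyl group. The diene's end carbons, C9 and C6, are the ones that get attached to this unit. Two bonds form, C9-C1 and C6-S2, and nothing breaks as drawn. In the same step C1-S2 drops to a single bond, C9-C4 drops to a single bond, C5-C6 drops to a single bond, and C4-C5 rises to a double bond.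

The one group that differs is the other substituent on C1: a benzene ring in the phenyl member, a three-membered carbon ring in the cyclopropyl member. It sits directly on C1, an atom that takes on a new bond, and the group's own bonds stay as drawn.

Each product is a six-membered ring made of S2, C1, C9, C4, C5 and C6, with the cyano group on the ring alkene carbon C4. In it, C1 is a ring carbon bonded to S2 and C9, and it bears the methyl group and the varied group, drawn with one configuration.

All barriers here are electronic energies in the gas phase; gaps of 1.0 kcal/mol or less are left uncalled; both levels use one set of geometries, optimised at B3LYP-D3(BJ)/def2-SVP; the two barriers have the same kind of zero: the separated molecules.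

The barriers at M06-2X/def2-TZVP are 12.3 kcal/mol for the phenyl member and 14.1 kcal/mol for the cyclopropyl member: the two lie 1.8 kcal/mol apart, and the phenyl member has the lower barrier.

The phenyl member comes to a barrier of 13.1 kcal/mol at ωB97M-V/def2-TZVP, the cyclopropyl member to one of 14.8 kcal/mol: the phenyl member has the lower barrier, by 1.7 kcal/mol.

Set against M06-2X/def2-TZVP, ωB97M-V/def2-TZVP moves the phenyl member's barrier by +0.8 kcal/mol and the cyclopropyl member's by +0.7 kcal/mol; the gap, the cyclopropyl member's barrier less the phenyl member's, goes from +1.8 kcal/mol to +1.7 kcal/mol: a move of 0.1 kcal/mol.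

Taking the counted pairs of the class together, 99 pairs of 135 reactions, 0.7 kcal/mol is the median size of a barrier's move and 0.2 kcal/mol that of a gap's; eight of ten gaps move by 0.3 kcal/mol or less; of the 68 pairs with a called gap at M06-2X/def2-TZVP the order is the same at ωB97M-V/def2-TZVP for 63, the other way round for none and too close to call for 5; the class's count takes in this pair too.

When a further pair of the class is taken up, the gap at ωB97M-V/def2-TZVP is usually found within 0.3 kcal/mol of the gap at M06-2X/def2-TZVP; a single barrier is another matter: its median move, 0.7 kcal/mol, is at least twice the gap's, 0.2 kcal/mol; how true either level is lies outside these numbers.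

With 0.1 kcal/mol, the move of this pair's gap lies within the allowance of 0.3 kcal/mol; the order of the two holds, with the phenyl member the lower at M06-2X/def2-TZVP as at ωB97M-V/def2-TZVP.

How often such an estimate holds was counted on some computed cases of the class; for further cases it may hold less often.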